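We put the step on the board and read it from the left: `CCOC(=O)c1cc[c:4](-[c:1]2[n:6][o:7][c:9](=O)[o:5]2)cn1>>CCOC(=O)c1cc[c:4]([N:6]=[C:1]=[O:5])cn1.O=[C:9]=[O:7]`. As drawn, from left to right, this step is a loss of carbon dioxide from a dioxazolone to an isocyanate (the Lossen type). On seeing these structures the forecaster thought that the weak bond N6-O7 would be the trigger.

Let us read the structures with that thought in hand. The dioxazolone ring of the reactant has five atoms. We walk round it from C1 through N6, O7 and C9 to O5, and C9 also carries a carbonyl oxygen. Outside the ring, C1 is bonded to C4 of a pyridine ring, and that pyridine ring carries an ethyl ester group. On the right of the arrow, C4 is bonded to N6, C1 stands between N6 and O5, and O7 and C9 appear in carbon dioxide. As drawn, C4-N6 forms, while C4-C1, N6-O7 and C9-O5 break.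

The forecaster pictured C9 pulling away from O5 as N6-O7 stretched, with C9 and O7 leaving as carbon dioxide. It reasoned that a bare nitrogen on C1 would never form as such. C4 would instead slide from C1 to N6 during the cleavage of N6-O7, to give the isocyanate directly. The forecaster argued that four bonds changing in one step would cost energy despite the gain from releasing carbon dioxide. We look next at the migrating group, the pyridine ring with its ester. The forecaster reasoned that aryl migration to an electron-deficient nitrogen would need electron density on the migrating carbon. It thought that the pyridine nitrogen and the ester group would drain the ring and that the help would be weak. It expected a barrier somewhat above what a plain phenyl would give.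

For the saddle point the forecaster expected the cleavage of N6-O7 and the departure of carbon dioxide to lead, with the aryl shift lagging behind them. C4-C1 should be clearly stretched yet unbroken at that point, and C4-N6 should be forming, with C4 bridging C1 and N6. The forecaster judged that carbon dioxide would be partly released and the migration incomplete, and it concluded that the transition state would be central.

Now we turn to the calculation. How high does the path go? Unless something else is named, an energy here is a free energy (low modes after Grimme, 1 atm) at ωB97X-D/def2-TZVP on geometries from B3LYP-D3(BJ)/def2-SVP in the gas phase, and a barrier is counted from the reactant at its lowest located minimum. The saddle point on this path has a single imaginary frequency of 383i cm-1. The calculation arrives at a barrier in free energy (low modes after Grimme, 1 atm) above the reactant at its lowest located minimum at ωB97X-D/def2-TZVP//B3LYP-D3(BJ)/def2-SVP in the gas phase that comes to 41.5 kcal/mol. The blind forecast of 33.0 kcal/mol for the barrier in free energy (low modes after Grimme, 1 atm) above the reactant at its lowest located minimum at ωB97X-D/def2-TZVP//B3LYP-D3(BJ)/def2-SVP in the gas phase was 8.5 kcal/mol too low. For the reaction as a whole we note a -58.3 kcal/mol reaction energy in free energy (low modes after Grimme, 1 atm) between the separate, relaxed molecules of the two sides at ωB97X-D/def2-TZVP//B3LYP-D3(BJ)/def2-SVP in the gas phase.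

Next come the distances around the migrating carbon. Our starting value on the board is a C4-C1 distance of 1.46 Å at the reactant end of the path. The optimised saddle point has a C4-C1 distance of 1.53 Å at the transition state. The forecast of 1.72 Å for C4-C1 was 0.19 Å too long. For the new bond, the same structure has a C4-N6 distance of 2.16 Å. The forecast of 2.00 Å for C4-N6 was 0.16 Å too short. We also note a C4-N6 distance of 1.38 Å at the product end of the path.

Then the ring. We write an N6-O7 distance of 1.40 Å at the reactant end of the path beside an N6-O7 distance of 1.92 Å at the transition state. For the other ring bond we write a C9-O5 distance of 1.38 Å at the reactant end of the path beside a C9-O5 distance of 2.20 Å at the transition state.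

How far has each bond come? The charges are IAO charges and the bond orders are of Wiberg's kind, in the IAO basis, at B3LYP-D3(BJ)/def2-SVP. In the ring the calculation shows N6-O7 with a bond order of 0.36 at the transition state and C9-O5 with a bond order of 0.16. N6-O7 has made 65% of its change in bond order, and C9-O5 has made 83% of its change in bond order. At the migrating carbon the structure has C4-C1 with a bond order of 0.85 and C4-N6 with a bond order of 0.15. C4-C1 has made 20% of its change in bond order, and C4-N6 has made 13% of its change in bond order. On the board we add C1-O5 with a bond order of 1.52 and O7-C9 with a bond order of 1.68.

What about the charges on the ring oxygens? On O5 we find -0.30 e on O5 at the reactant end of the path and -0.47 e on O5 at the transition state. On O7 we find -0.20 e on O7 at the reactant end of the path and -0.29 e on O7 at the transition state.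

What moves in the imaginary mode? Of the stretching of the four forming and breaking bonds in the imaginary mode, N6-O7 makes up 44%, and of the stretching of the four forming and breaking bonds in the imaginary mode, C9-O5 makes up 35%. Of the stretching of the four forming and breaking bonds in the imaginary mode, C4-N6 makes up 19%, and of the stretching of the four forming and breaking bonds in the imaginary mode, C4-C1 makes up 1%.

That leaves the look of the saddle point as a whole. The four forming and breaking bonds have made 45% of their change in bond order on average at the transition state. The blind forecast that the transition state would be central holds: this is a central transition state.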